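Read from the structures as drawn, the reaction `C[C:9]#[N+:6][CH2-:3].CO/[CH:8]=[CH:7]/[N+](=O)[O-]>>CO[C@H:8]1[C:9](C)=[N:6][CH2:3][C@@H:7]1[N+](=O)[O-]` places a methyl group on C9, a methoxy group on C8 and a nitro group on C7, while C3 carries two hydrogens and nothing else. As drawn, from left to right, this step is a 1,3-dipolar cycloaddition of a nitrile ylide to an alkene. The nitrile ylide `C[C:9]#[N+:6][CH2-:3]` has a reacting chain of three atoms, C9, N6 and C3, with the methyl group on its carbon end C9. It is drawn with a triple bond from C9 to N6, a formal positive charge on N6 and a formal negative charge on the methylene end C3. The alkene `CO/[CH:8]=[CH:7]/[N+](=O)[O-]` has a double bond between C8 and C7, with one hydrogen on each of these carbons. The oxygen of its methoxy group is attached at C8 and the nitrogen of its nitro group at C7, and the two groups stand on opposite sides of the double bond as drawn. Each end of the three-atom chain meets one carbon of the alkene. C9-C8 forms, joining the carbon that bears the methyl group to the carbon that bears the methoxy group. C3-C7 forms, joining the methylene end to the carbon that bears the nitro group. Two bonds form in this way, and C8-C7 drops to a single bond. The methoxy and nitro groups stay attached as they are. New in the product `CO[C@H:8]1[C:9](C)=[N:6][CH2:3][C@@H:7]1[N+](=O)[O-]` is a five-membered ring of C3, N6, C9, C8 and C7, drawn with no formal charge on N6 or C3. C9 now bears the methyl group and a double bond to N6, and C3 is a ring methylene. Electronic energies in the gas phase, barriers from the complex of the two partners; both levels on geometries from B3LYP-D3(BJ)/def2-SVP. The two molecules first bind to a complex that lies 6.0 kcal/mol below them at M06-2X/def2-TZVP; the saddle point lies above that complex and 0.1 kcal/mol below the separated molecules: hence the barriers here count from the complex. The barrier of this step: 5.9 kcal/mol at M06-2X/def2-TZVP; 6.8 kcal/mol at ωB97M-V/def2-TZVP; the move, +0.9 kcal/mol. Among the 193 steps of its class computed alike the median move is 0.0 kcal/mol; between -0.3 kcal/mol and +0.5 kcal/mol lie eight of ten: this step lies over the upper end of that span. The class's median move, 0.0 kcal/mol, is small: what counts on a next step of this class computed alike is the allowance: the barrier at M06-2X/def2-TZVP with the median added came within 0.5 kcal/mol of the barrier at ωB97M-V/def2-TZVP in eight of ten or more of these steps. For this step the sum did not come within the allowance: 5.9 kcal/mol, 0.9 kcal/mol from its barrier at ωB97M-V/def2-TZVP; taken as it is, the barrier at M06-2X/def2-TZVP misses that at ωB97M-V/def2-TZVP by 0.9 kcal/mol; this step is one of the 193 steps counted.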